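`CO[C:6](C)=[C:9]=O.CCC[CH:5]=[O:8]`

C6-C5 and C9-O8 are the two new bonds of `CO[C:6](C)=[C:9]=O.CCC[CH:5]=[O:8]>>CCC[C@@H:5]1[C@:6](C)(OC)[C:9](=O)[O:8]1`; C6-C9 drops to a single bond, and C5-O8 drops to a single bond. C6 carries a methoxy group and a methyl group, C9 keeps its doubly bonded oxygen, and C5 carries a propyl chain and one hydrogen. The drawn product holds a four-membered ring, with a carbonyl group on the ring carbon beside the ring oxygen.

As drawn, from left to right, this step is a [2+2] cycloaddition of a ketene with a carbonyl compound to a beta-lactone.

Two questions are open at this point. How high is the barrier to this step, and which number is meant by "the barrier" when one saddle point can be quoted in several ways? A barrier is a difference between two energies, one of the saddle point and one of a chosen starting point, and a number for it is complete only once the way of obtaining those energies has been named. By convention in this discussion, barriers are counted from the separated molecules; unless something else is named they are given in electronic energy, in the gas phase, at ωB97M-V/def2-TZVP//B3LYP-D3(BJ)/def2-SVP. For this saddle point the calculation finds a 16.1 kcal/mol barrier in electronic energy above the separated molecules at ωB97M-V/def2-TZVP//B3LYP-D3(BJ)/def2-SVP in the gas phase.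

That is one number among several that the same structures yield. The geometries stay fixed while the method applied to them changes, and this is the next thing to inspect. On the geometries optimised at B3LYP-D3(BJ)/def2-SVP, the saddle point's and those of the minima on both sides, the barrier in electronic energy above the separated molecules in the gas phase comes to 11.2 kcal/mol at B3LYP-D3(BJ)/def2-SVP, 9.7 kcal/mol at B3LYP-D3(BJ)/6-31G(d), 10.0 kcal/mol at PBE0-D3(BJ)/def2-SVP and 16.1 kcal/mol at ωB97M-V/def2-TZVP. How does each of two of these stand against the energy from the optimisation itself? Going from B3LYP-D3(BJ)/def2-SVP to B3LYP-D3(BJ)/6-31G(d)//B3LYP-D3(BJ)/def2-SVP, in electronic energy in the gas phase, lowers the barrier, counted from the separated molecules, by 1.4 kcal/mol. In the same comparison, going from B3LYP-D3(BJ)/def2-SVP to PBE0-D3(BJ)/def2-SVP//B3LYP-D3(BJ)/def2-SVP, in electronic energy in the gas phase, lowers the barrier, counted from the separated molecules, by 1.2 kcal/mol.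

Next come the surroundings of the molecules. Does a continuum around them move the number, and does the answer depend on the model chosen for it? Two solvents were treated, each with two continuum models. Going from the gas phase to a conductor-like polarizable continuum model of acetonitrile at B3LYP-D3(BJ)/def2-SVP, in electronic energy, raises the barrier, counted from the separated molecules, by 1.4 kcal/mol. With the second model of that solvent, going from the gas phase to the SMD (solvation model based on density) continuum model of acetonitrile at B3LYP-D3(BJ)/def2-SVP, in electronic energy, raises the barrier, counted from the separated molecules, by 1.5 kcal/mol. The remaining solvent supplies two further entries. Going from the gas phase to a conductor-like polarizable continuum model of toluene at B3LYP-D3(BJ)/def2-SVP, in electronic energy, moves the barrier, counted from the separated molecules, by 0.8 kcal/mol, which counts as about the same. With its second model, going from the gas phase to the SMD (solvation model based on density) continuum model of toluene at B3LYP-D3(BJ)/def2-SVP, in electronic energy, raises the barrier, counted from the separated molecules, by 1.4 kcal/mol.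

Where does the step lead? The path ends at the four-membered ring drawn above. The energy balance of the step comes out as a reaction energy of -35.2 kcal/mol in electronic energy between the minima at the two ends of the path at B3LYP-D3(BJ)/def2-SVP in the gas phase. Beside it stands a reaction energy of -38.4 kcal/mol in electronic energy between the minima at the two ends of the path at ωB97M-V/def2-TZVP//B3LYP-D3(BJ)/def2-SVP in the gas phase.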